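The question is which bonds change in `C/[CH:1]=[S+:3]/[O-:9].CC(=O)[C:4]1=[CH:6]CCCC1>>CC(=O)[C@@:4]12CCCC[C@@H:6]1[O:9][S:3][C@@H:1]2C` and how high the barrier of this step is. C1 of the sulfine carries a methyl group and a hydrogen and is double-bonded to S3, which bears the formal positive charge and is joined to O9, the bearer of the formal negative charge. In the six-membered carbocycle, the double bond runs from C4, which carries the acetyl group, to C6, which carries a hydrogen. As drawn, from left to right, this step is a 1,3-dipolar cycloaddition of a sulfine (a thiocarbonyl oxide) to an alkene. The ring that holds the reacting double bond sits under the dipole's middle atom, and the group on that ring's reacting carbon points away from that atom; this sulfine has two forms, and this step starts from the one with the larger group on carbon across from the oxygen; its barrier and reaction energy count from that form alone. Two bonds form: C1-C4 forms between the sulfine's carbon and the ring carbon with the acetyl group, and O9-C6 forms between the sulfine's oxygen and the ring carbon with the hydrogen. C4-C6 drops to a single bond, and C1-S3 drops to a single bond. The product as drawn has no formal charges. Its new five-membered ring consists of one sulfur, one oxygen and three carbons and shares a carbon-carbon bond with the six-membered carbocycle. C4 has four carbon neighbours in the product: the acetyl carbon, C1, C6 and a ring methylene. Stereocentres are drawn at C1, C4 and C6. No structure was relaxed in a solvent model: each such model acts on the gas-phase geometries as they are; every barrier here is an electronic energy at B3LYP-D3(BJ)/def2-SVP; every barrier is taken from the separated molecules. In the gas phase this step's barrier is 7.0 kcal/mol; in a conductor-like polarizable continuum model of acetonitrile it is 10.5 kcal/mol, and the shift is +3.5 kcal/mol. With 492 steps of this class counted, the shift of the barrier has +2.5 kcal/mol as its median and +1.2 kcal/mol to +3.6 kcal/mol as the span of eight in ten; this step, itself not counted, lies within that span. If a further step of this class is in question, to get the barrier in the conductor-like model of acetonitrile, add 2.5 kcal/mol to the one in the gas phase; the margin that goes with the estimate is 1.3 kcal/mol, the span's greatest distance from the median; the margin tells how well the one medium's barrier can stand in for the other's, nothing on the continuum model's accuracy; more than half of the median shift is margin here (1.3 kcal/mol of 2.5 kcal/mol): the direction carries to a further step, the size much less so. With this step's own numbers the rule reads 7.0 kcal/mol plus 2.5 kcal/mol, or 9.5 kcal/mol; the barrier computed in the conductor-like model of acetonitrile is 10.5 kcal/mol; the two lie 1.0 kcal/mol apart, inside the margin; had nothing been added, 3.5 kcal/mol would lie between the two. Oxidised sulfur needs a larger basis than def2-SVP. B3LYP-D3(BJ)/def2-SVP puts this step's gas-phase barrier too low: on the same geometries ωB97M-V/def2-TZVP gives 19.4 kcal/mol.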